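`c1cc(-c2ccoc2)[n:3][c:7]([N:1]=[N+:6]=[N-:2])c1>>c1cc(-c2ccoc2)[n:3]2[n:2][n:6][n:1][c:7]2c1`

`N#Cc1ccc(-c2ccc[c:7]([N:1]=[N+:6]=[N-:2])[n:3]2)cc1>>N#Cc1ccc(-c2ccc[c:7]3[n:1][n:6][n:2][n:3]23)cc1`

Read from left to right, both reactions drawn here are of one class: each is an azide-tetrazole ring closure.

Same in both, the 3-furyl member and the 4-cyanophenyl member: a pyridine ring with an azide group on C7, the ring carbon bonded to the ring nitrogen N3. The azide chain runs from N1 on C7 through the central N6 to the terminal N2. As drawn, N6 carries the plus charge and N2 the minus charge. The reacting atoms are also the same. The terminal N2 bonds to the ring nitrogen N3, so N3-N2 is the one new bond, and no bond breaks as drawn. C7-N1 gains double-bond character. N3, N2, N6, N1 and C7 now make a five-membered ring, a tetrazole, which shares C7 and N3 with the six-membered ring.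

The one thing changed is the group on the other ring carbon bonded to N3. In the 3-furyl member it is a furan ring, attached through a ring carbon that is not bonded to the furan oxygen. In the 4-cyanophenyl member it is a benzene ring with a cyano group directly across the ring from the attachment point. Both groups sit next to N3, an atom that gains a bond, and none of their own atoms is a labelled one. Each product is a neutral fused bicycle, with the group still on the carbon next to N3.

Both members' barriers are counted from the reactant at its lowest located minimum; the numbers compared are electronic energies at B3LYP-D3(BJ)/def2-SVP; the energies in both media rest on the geometries optimised in the gas phase; a gap is called only where it is larger than 1.0 kcal/mol.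

The 3-furyl member comes to a barrier of 19.6 kcal/mol in the gas phase, the 4-cyanophenyl member to one of 21.3 kcal/mol: the 3-furyl member has the lower one, by 1.7 kcal/mol.

In a conductor-like polarizable continuum model of acetonitrile the calculation gives 18.7 kcal/mol for the 3-furyl member and 19.9 kcal/mol for the 4-cyanophenyl member: the two lie 1.2 kcal/mol apart, and the 3-furyl member has the lower barrier.

Going from the gas phase to the conductor-like model of acetonitrile, the barrier of the 3-furyl member moves by -0.9 kcal/mol, that of the 4-cyanophenyl member by -1.4 kcal/mol; the 4-cyanophenyl member's barrier less the 3-furyl member's makes a gap of +1.7 kcal/mol before the change and of +1.2 kcal/mol after, a move of 0.5 kcal/mol.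

With 424 pairs of 368 reactions of this class counted, a gap moves by 0.3 kcal/mol in the median where a barrier moves by 1.0 kcal/mol (sizes alone), and by 0.5 kcal/mol or less in eight pairs of ten; where the gap is called in the gas phase, in 82 pairs, the order holds in the conductor-like model of acetonitrile in 59, turns in none and is too close to call in 23; this pair is one of those counted.

Turning to a further pair of the class, the estimate of the gap in the conductor-like model of acetonitrile is the gap in the gas phase, to within 0.5 kcal/mol in eight cases of ten; a single barrier is another matter: its median move, 1.0 kcal/mol, is at least twice the gap's, 0.3 kcal/mol; these numbers are on the change of medium alone, not on how true the continuum model is.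

This pair's own move of the gap, 0.5 kcal/mol, lies within the 0.5 kcal/mol of eight in ten; and the order stands: the lower barrier is the 3-furyl member's in the gas phase and in the conductor-like model of acetonitrile.

How often such an estimate holds was counted on some computed cases of the class; for further cases it may hold less often.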